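`[N:1]([CH3:2])([C:6]([C@H:4](OC)c1cc(COc2cc(C)ccc2C)ccc1)=[O:5])[CH3:3]`

The part that moves here is the bond C6-N1, the link between the carbonyl carbon C6 and the dimethylamino nitrogen N1. Here is the whole molecule: `[N:1]([CH3:2])([C:6]([C@H:4](OC)c1cc(COc2cc(C)ccc2C)ccc1)=[O:5])[CH3:3]`

The motion is a rotation about the carbon-nitrogen bond of a tertiary amide. On the nitrogen side, N1 carries the methyl groups C2 and C3. On the carbonyl side, C6 carries the oxygen O5 and the stereocentre C4. The source of both geometries and energies is OrbMol v2 (a neural network potential). C4 bears a hydrogen, a methoxy group and a benzene ring, and those groups all sit beside the moving bond without being part of it. That ring carries, meta to C4, a methylene bridge to an ether oxygen. The oxygen leads on to a further benzene ring with methyl groups para to each other, one of them ortho to the oxygen. This aryl ether tail points away from the amide.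

The drawing leaves several matters open. Where do C2 and C3 go as the amide turns over? Does N1 keep its three bonds in a plane on the way up, or does it fold? How far does C6-N1 stretch, and do the neighbouring bonds respond? What does the crossing cost, and do the two ends differ in energy?

Take the methyl groups first. In the starting form C3 stands on the side of O5, and in the final form C2 does. The torsion O5-C6-N1-C2 reads 59° at the top of the barrier, against about -165° in the starting form and about 0° in the final form. The torsion O5-C6-N1-C3 goes from about 0° through -65° at the top of the barrier to about -170°. At the top of the barrier C3 and C2 straddle the carbonyl plane and lean toward O5.

Turn next to the bonds around the amide. C6-N1 moves from 1.35 Å through 1.44 Å at the top of the barrier to 1.35 Å. The sum of the three bond angles at N1 goes from 358° in the starting form to about 330° at the top of the barrier and to 359° in the final form. At the top of the barrier C6-O5 is 1.20 Å; it is 1.22 Å in the starting form and 1.22 Å in the final form. C6-C4 is 1.54 Å in the starting form, 1.53 Å at the top of the barrier and 1.54 Å in the final form.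

Now for the energies. Values are gas-phase electronic energy, counted from the starting form, except where stated. The rotation passes through a saddle point 14.4 kcal/mol above the start in electronic energy and costs a barrier of 14.5 kcal/mol in free energy at 298 K, low modes treated after Grimme. The barrier is that of one initial conformer. The end lies at 0.0 kcal/mol in electronic energy against the start, which counts as level. Just one of the two ways over the top was computed. The free energy of the step at 298 K comes to 0.0 kcal/mol. The potential was built to copy ωB97M-V in def2-TZVPD.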